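On the board we have a pyrrolidine ring whose nitrogen carries a carbon with an exocyclic methylene group; the same carbon carries a butenyl chain that ends in a vinyl group. The labelled reaction is `C1CCN([C:5]([CH2:4][CH2:7][CH:9]=[CH2:3])=[CH2:1])C1>>C1CCN([C:5](=[CH2:4])[CH2:1][CH2:3][CH:9]=[CH2:7])C1`. As drawn, C3-C1 forms and C7-C4 breaks, and the reacting atoms make a ring of six atoms at the transition state, a chair. The product is the same molecule with its carbons exchanged.

The IAO charges on the labelled atoms, at B3LYP-D3(BJ)/def2-SVP, in e, each at the reactant end of the path, at the transition state and at the product end: C3 -0.29, -0.23, -0.23; C9 -0.11, -0.26, -0.11; C7 -0.23, -0.23, -0.30; C4 -0.24, -0.29, -0.42; C5 0.11, 0.09, 0.11; C1 -0.42, -0.28, -0.24.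

C9 is the inner carbon of the vinyl group, with C3 on one side and C7 on the other, and at the transition state C9 is more negative than at the reactant end of the path, by 0.15 e, and than at the product end, by 0.15 e. C1 is the methylene end of the double bond at the carbon that bears the nitrogen, and the largest shift toward positive charge among the labelled atoms on the way to the transition state is C1's: 0.14 e.

Again reactant end, transition state, product end of the path: the Wiberg orders (IAO basis, at B3LYP-D3(BJ)/def2-SVP) of the bonds that change: C3-C1 0.00, 0.67, 0.98; C7-C4 0.99, 0.67, 0.00; C9-C7 1.03, 1.32, 1.97; C4-C5 1.01, 1.24, 1.76; C3-C9 1.97, 1.31, 1.03; C5-C1 1.76, 1.24, 1.01.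

C3-C1 joins the two methylene ends, while C7-C4 is the single bond in the middle of the chain, and among the bonds that form or break the one furthest along at the transition state is C3-C1, which forms, at 68% of its change in bond order; the one least far along is C7-C4, which breaks, at 32%. The synchronicity at the transition state is 0.64: it is counted only over the bonds that form or break (C3-C1 and C7-C4), not over those that only change their order, and 1 would mean that all of them have gone through the same share of their change in bond order.

The Wiberg orders of an atom's own changing bonds, summed at the reactant end of the path, then at the transition state, then at the product end: C9 (C9-C7 and C3-C9): 3.00, 2.63, 3.00, with its lowest value at the transition state; C1 (C3-C1 and C5-C1): 1.76, 1.91, 1.99, with a value at the transition state that is neither its lowest nor its highest by as much as 0.10. Where a labelled atom with two or more changing bonds is more negative at the transition state than at either end of the path, the sum of these bonds' orders is lowest at the transition state, by 0.10 or more against both ends, in 95 of every 100 such atoms in the steps computed for this set as this one was, neither lowest nor highest by that much in 5, and highest in 0; C9 belongs to the 95 with the lowest sum at the transition state.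

For this chair of six carbons we get from the calculation a barrier in electronic energy above the reactant at its lowest located minimum at ωB97M-V/def2-TZVP//B3LYP-D3(BJ)/def2-SVP in the gas phase that comes to 36.6 kcal/mol.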